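The step as drawn: `c1(ccc(cc1Cl)F)CNC(C1(N[C:6]([O:1][C:3](C)([CH3:9])C)=[O:8])CCN(c2c3c(ncn2)[nH]cc3)CC1)=O>>[CH2:9]=[C:3](C)C.c1(F)ccc(CNC(=O)C2(CCN(CC2)c2c3cc[nH]c3ncn2)N[C:6]([OH:8])=[O:1])c(Cl)c1`. The forecaster's first thought was that the carbonyl oxygen O8 would act as an internal base and take H9 from C9. As drawn, the step is a loss of isobutene from a tert-butyl carbamate.

In the reactant, C3 is bonded to O1 and carries two methyl groups besides C9. O1 is bonded to C6, which also carries O8 and the carbamate nitrogen. That nitrogen sits on a six-membered ring holding a second nitrogen, and the same ring carbon bears an amide group. Between the drawn structures, O8-H9 forms, while C3-O1 and C9-H9 break. C3-C9 rises to a double bond, C6-O8 falls to a single bond, and O1-C6 becomes a double bond.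

The forecaster expected a strongly polarised and asynchronous transition state. It reasoned that C3 could carry substantial cationic character with help from its two remaining methyl groups. The departing carbamate unit should carry negative charge. The forecaster argued that the nitrogen lone pair would donate into C6 and make O8 more basic. This step should then be slightly easier than the same step in a simple ester. The distant ring systems should matter little. The forecaster reasoned that the gas phase would offer no stabilisation of the charge separation, and that the barrier would bear that cost. Heterolysis should dominate the process, so the forecaster expected C3-O1 to be very stretched at the transition state. The forecaster pictured H9 as roughly shared between C9 and O8, and it reasoned that a strongly basic oxygen would meet an acidified methyl hydrogen.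

Behind both energies and geometries stands OrbMol v2 (a neural network potential). The potential aims to copy ωB97M-V with def2-TZVPD. A small network taught on related steps at the potential's target DFT level corrected each electronic energy. Gas-phase electronic energy is meant, counted from the reactant-side minimum. For this step the calculation returns a barrier of 42.9 kcal/mol. The blind guess of 40.0 kcal/mol for the barrier lies 2.9 kcal/mol under the calculated value. The energy balance of the step is an energy of reaction of 16.6 kcal/mol between the minima at either end, the products staying together as one complex. The barrier is that of a single starting conformer.

Next come the bonds around the reacting atoms. Wiberg bond orders come from GFN2-xTB. Around C3 stand a bond order of 1.38 for C3-C9 at the saddle point and a bond order of 0.17 for C3-O1. Around C6 come a bond order of 1.45 for O1-C6 and a bond order of 1.28 for C6-O8. The two bonds to H9 have a bond order of 0.52 for C9-H9 and a bond order of 0.29 for O8-H9.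

Now the lengths, with the carbon-oxygen bond that breaks. The optimised structures have a C3-O1 length of 1.47 Å at the reactant end of the path and C3-O1 at 2.22 Å in the transition structure. The guess of 2.40 Å for C3-O1 is 0.18 Å longer than the calculated value. For the hydrogen in transfer, the computation gives C9-H9 of length 1.09 Å at the start of the path and C9-H9 at 1.26 Å in the transition state. On the oxygen side, the structures show O8-H9 of length 0.98 Å at the product end of the path, beside O8-H9 measuring 1.39 Å at the saddle. The forecast of 1.33 Å for O8-H9 is 0.06 Å shorter than the calculated value. The electronic energies contain no zero-point energy, and a hydrogen moves in this step. Not drawn is a hydrogen bond at all three points, from a hydrogen on nitrogen to O8.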